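What happens between this chlorine-bearing ring and this bromine-bearing aldehyde, and what barrier belongs to the step?

Start with the groups on the reacting atoms, as drawn: `Cl[C:4]1=[CH:5]C[CH:1]=[CH:2]1.O=C[C:8](Br)=[CH2:6]>>O=C[C@@:8]1(Br)[C@H:5]2C[C@H:1]([CH:2]=[C:4]2Cl)[CH2:6]1`. As drawn, from left to right, this step is a Diels-Alder reaction.

The diene, `Cl[C:4]1=[CH:5]C[CH:1]=[CH:2]1`, is a five-membered carbon ring. Its two double bonds are C5-C4 and C2-C1, linked through the single bond C4-C2, and an unlabelled methylene carbon joins C5 to C1 and closes the ring. The one substituent is a chlorine on C4, an inner carbon of the diene, directly bonded to the end carbon C5. The other end, C1, carries a hydrogen, and so does its neighbour C2. The alkene, `O=C[C:8](Br)=[CH2:6]`, has its double bond between C8 and C6. Both of its substituents stand on C8: a bromine and an aldehyde group. C6 is a methylene end with two hydrogens.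

Two bonds form in this step: C5-C8 and C1-C6. C5, the diene end beside the chlorine, bonds to C8, the alkene carbon with the bromine and the aldehyde group, and C1 bonds to the methylene end C6. C5-C4, C2-C1 and C8-C6 each drop to a single bond, and C4-C2 rises to a double bond. At the saddle point the reacting atoms form a ring of six atoms, and the transition state is exo, with the aldehyde's carbonyl group s-cis to the C8-C6 double bond.

The product, `O=C[C@@:8]1(Br)[C@H:5]2C[C@H:1]([CH:2]=[C:4]2Cl)[CH2:6]1`, holds a new carbon ring through C5, C8, C6, C1, C2 and C4, with the methylene carbon of the diene as a bridge between C5 and C1. C8 now bears the bromine, the aldehyde group, C5 and C6, and the chlorine on C4 stands on the new double bond to C2.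

Electronic energies in the gas phase, barriers from the separated molecules; both levels on geometries from B3LYP-D3(BJ)/def2-SVP. This step's barrier reads 15.2 kcal/mol at B3LYP/def2-SVP and 4.4 kcal/mol at B3LYP-D3(BJ)/def2-SVP, a move by -10.8 kcal/mol. In its class, 3,831 steps computed alike, the same change comes to -10.5 kcal/mol in the median and to between -12.3 kcal/mol and -9.0 kcal/mol in eight of ten: this step lies inside that span. The barrier at B3LYP/def2-SVP with the class's median added came within 1.8 kcal/mol of the barrier at B3LYP-D3(BJ)/def2-SVP in eight of ten or more of these steps: allow for as much on a next step of the class. This step's own sum, 4.7 kcal/mol, misses its barrier at B3LYP-D3(BJ)/def2-SVP by 0.3 kcal/mol: within the allowance.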